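In `C[N+:7]([C-:5](c1cc(F)cc(F)c1)[CH:3]=[CH2:6])=[CH2:2]>>C[N:7]1[C:5](c2cc(F)cc(F)c2)=[CH:3][CH2:6][CH2:2]1`, C2-C6 forms. The step drawn here, read from left to right, is a 1,5-electrocyclisation of a C-vinyl azomethine ylide.

What does the reactant hold? Its reacting framework is an open chain of five heavy atoms: C2, N7, C5, C3 and C6. C2 is a methylene carbon, doubly bonded to N7. N7 carries a methyl group and the formal positive charge. C5 carries the formal negative charge and bears a difluorophenyl ring, with both fluorines meta to the point of attachment. C3 is a CH unit, doubly bonded to the methylene carbon C6.

Which atoms does the new bond join? It joins the two methylene ends of the chain, C2 and C6. No bond is lost outright: each atom of the chain stays joined to its neighbours, and no hydrogen moves between atoms.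

Which bonds change their order? N7-C2 drops to a single bond. C3-C6 drops to a single bond as well. C5-C3 rises to a double bond.

What is new in the product? It is a neutral five-membered ring, closed by C2-C6, with its one double bond at C5-C3. C5 now bears the difluorophenyl ring on that double bond, N7 is a neutral ring nitrogen with its methyl group, and C2 and C6 are both ring methylene carbons. The difluorophenyl ring and the methyl group hold none of the bonds that change.

Electronic energies in the gas phase, barriers from the reactant at its lowest located minimum; both levels on geometries from B3LYP-D3(BJ)/def2-SVP. This step's barrier is 10.7 kcal/mol at B3LYP-D3(BJ)/def2-SVP and 11.1 kcal/mol at B3LYP-D3(BJ)/def2-TZVP: it moves by +0.4 kcal/mol. Over 93 steps of the class, computed alike, that change has a median of +0.5 kcal/mol; its middle eight tenths run from +0.3 kcal/mol to +1.0 kcal/mol: this step lies inside that span. A small median move, +0.5 kcal/mol: what counts on a next step of this class computed alike is the allowance, 0.5 kcal/mol around the barrier at B3LYP-D3(BJ)/def2-SVP with the median added: it held in eight of ten or more of these steps. This step's own sum, 11.2 kcal/mol, misses its barrier at B3LYP-D3(BJ)/def2-TZVP by 0.1 kcal/mol: within the allowance; taken as it is, the barrier at B3LYP-D3(BJ)/def2-SVP misses that at B3LYP-D3(BJ)/def2-TZVP by 0.4 kcal/mol; this step is itself among the 93 steps counted.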